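Let us begin at the reactant end, where you have two separate molecules and every bond stands as drawn. One is `O[CH2:4][OH:1]`, a methylene carbon C4 that carries two hydroxyl groups; O1 is the oxygen of one of them. The other is `C[CH:6]=[O:9]`, in which C6 is the carbonyl carbon and O9 the carbonyl oxygen. The product is `C[CH:6]([O:9][CH2:4]O)[OH:1]`.

Compare the two sides and read off what has to happen. O1 ends up on C6, so O1-C6 forms. O9 ends up on C4, so C4-O9 forms. O1 leaves the methylene carbon, so C4-O1 breaks. And C6-O9 drops to a single bond. Which atoms take part, then? O1, C6, O9 and C4, and at the transition state the reacting atoms form a ring of four atoms.

That leaves you with three questions. Where on the path does the transition state lie? How high is it? And do the two new bonds change as a pair or one after the other?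

Two conventions, and then we walk. For the energies, the level is B3LYP-D3(BJ)/def2-SVP in the gas phase and the energies are given in electronic energy, unless something else is named; a barrier is counted from the complex of the two partners. For the bonds, the bond orders are of Wiberg's kind, in the IAO basis.

Look at the four atoms near the start of the stretch, and ask how close O1 stands to C6 and O9 to C4: at 1% of the stretch of the path in which the bonds change the electronic energy at B3LYP-D3(BJ)/def2-SVP in the gas phase is 11.9 kcal/mol above the complex of the two partners, with O1-C6 at 2.27 Å (bond order 0.08), C4-O9 at 2.66 Å (0.01), C4-O1 at 1.42 Å (0.94).

Where is the top? In the calculation the transition state lies at 50% of the stretch of the path in which the bonds change. How high is it? The climb comes out as a barrier of 67.8 kcal/mol in electronic energy above the complex of the two partners at B3LYP-D3(BJ)/def2-SVP in the gas phase. On the same geometry, the second level gives a barrier of 68.6 kcal/mol in electronic energy above the complex of the two partners at ωB97M-V/def2-TZVP//B3LYP-D3(BJ)/def2-SVP in the gas phase.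

Now go past the top and look at the same three bonds again. Keep your eye on the methylene carbon: what is left of its old link to O1, and how much of its new link to O9 is there? The computed path says that at 74% of the stretch of the path in which the bonds change the electronic energy at B3LYP-D3(BJ)/def2-SVP in the gas phase is 49.1 kcal/mol above the complex of the two partners, with O1-C6 at 1.44 Å (bond order 0.89), C4-O9 at 2.08 Å (0.60), C4-O1 at 2.43 Å (0.05).

Set the bond orders of this point beside those of the one near the start and see for yourself what has happened to each of the three.

One question is still open, the one on the two new bonds of the ring. Do they change as a pair? As for their sequence, along the path C4-O9 lags behind O1-C6.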